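`O=[S:9]1(=O)[CH2:1][CH:3]=[CH:6][CH:5]=[C:7](c2ccccc2Cl)[CH2:4]1`

How high is the barrier of this step, and which number should I quote?

Let us start with the drawing, and with what sits on the reacting atoms. The reactant is a seven-membered ring. Its sulfur, S9, carries two oxygens and is bonded to the methylene carbons C1 and C4. C1 has C3 as its neighbour, and C4 has C7, which bears the ortho-chlorophenyl group. The double bonds of the ring are C3-C6 and C5-C7.

Here is the step as drawn: `O=[S:9]1(=O)[CH2:1][CH:3]=[CH:6][CH:5]=[C:7](c2ccccc2Cl)[CH2:4]1>>O=[S:9]=O.Clc1ccccc1[C:7](/[CH:5]=[CH:6]\[CH:3]=[CH2:1])=[CH2:4]`.

As drawn, from left to right, this step is a cheletropic loss of sulfur dioxide from a 2,7-dihydrothiepine 1,1-dioxide to a hexa-1,3,5-triene whose middle double bond is cis along the chain.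

C1-S9 and C4-S9 both break. C1-C3, C6-C5 and C7-C4 each rise to a double bond, while C3-C6 and C5-C7 each drop to a single bond.

Before any calculation, what might one think? The forecaster reasoned that this ring should hold the sulfur less tightly than a smaller sulfone ring, and that the conjugated triene should ease the step. It still expected a real cost, since two bonds would break in one step and the pi system would have to twist. For the energy of the whole step, the forecaster argued that two strong carbon-sulfur bonds would be traded for two carbon-carbon pi bonds and a gain in conjugation, but it miscounted, since the net gain from diene to triene is only one pi bond. It concluded that the electronic reaction energy should be mildly uphill.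

Now we need a convention. Energies are given in electronic energy at ωB97M-V/def2-TZVP//B3LYP-D3(BJ)/def2-SVP in the gas phase, unless something else is named, and a barrier is counted from the reactant at its lowest located minimum.

For this saddle point the calculation arrives at a barrier in electronic energy above the reactant at its lowest located minimum at ωB97M-V/def2-TZVP//B3LYP-D3(BJ)/def2-SVP in the gas phase that comes to 36.8 kcal/mol. The blind forecast of 28.0 kcal/mol for the barrier in electronic energy above the reactant at its lowest located minimum at ωB97M-V/def2-TZVP//B3LYP-D3(BJ)/def2-SVP in the gas phase was 8.8 kcal/mol too low.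

That is one barrier among several, so let us walk through the kinds of energy. Zero-point energy is the vibrational energy that a molecule keeps even at absolute zero. Including it gives a barrier in electronic energy with zero-point energy above the reactant at its lowest located minimum at ωB97M-V/def2-TZVP//B3LYP-D3(BJ)/def2-SVP in the gas phase that comes to 34.3 kcal/mol. Next comes a barrier in enthalpy above the reactant at its lowest located minimum at ωB97M-V/def2-TZVP//B3LYP-D3(BJ)/def2-SVP in the gas phase that comes to 34.7 kcal/mol. The step on from there gives a barrier in free energy (harmonic, 1 atm) above the reactant at its lowest located minimum at ωB97M-V/def2-TZVP//B3LYP-D3(BJ)/def2-SVP in the gas phase that comes to 33.6 kcal/mol. With the low modes treated differently, we reach a barrier in free energy (low modes after Grimme, 1 atm) above the reactant at its lowest located minimum at ωB97M-V/def2-TZVP//B3LYP-D3(BJ)/def2-SVP in the gas phase that comes to 33.7 kcal/mol. A change of standard state gives a barrier in free energy (harmonic, 1 M) above the reactant at its lowest located minimum at ωB97M-V/def2-TZVP//B3LYP-D3(BJ)/def2-SVP in the gas phase that comes to 33.6 kcal/mol, and with the low modes treated as before, a barrier in free energy (low modes after Grimme, 1 M) above the reactant at its lowest located minimum at ωB97M-V/def2-TZVP//B3LYP-D3(BJ)/def2-SVP in the gas phase that comes to 33.7 kcal/mol.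

Now keep the geometries and change the method. With the saddle point and the minima on both sides kept as optimised at B3LYP-D3(BJ)/def2-SVP, the barrier in electronic energy above the reactant at its lowest located minimum in the gas phase comes to 19.3 kcal/mol at B3LYP-D3(BJ)/def2-SVP, 22.3 kcal/mol at B3LYP-D3(BJ)/6-31G(d), 30.3 kcal/mol at M06-2X/6-311+G(d,p), 31.1 kcal/mol at ωB97X-D/6-311+G(d,p) and 36.8 kcal/mol at ωB97M-V/def2-TZVP.

Take the shifts one at a time. To begin with, in electronic energy in the gas phase, the change from B3LYP-D3(BJ)/def2-SVP to B3LYP-D3(BJ)/6-31G(d)//B3LYP-D3(BJ)/def2-SVP raises the barrier, counted from the reactant at its lowest located minimum, by 3.0 kcal/mol. Next, in electronic energy in the gas phase, the change from B3LYP-D3(BJ)/def2-SVP to M06-2X/6-311+G(d,p)//B3LYP-D3(BJ)/def2-SVP raises the barrier, counted from the reactant at its lowest located minimum, by 11.0 kcal/mol. Then, in electronic energy in the gas phase, the change from B3LYP-D3(BJ)/def2-SVP to ωB97X-D/6-311+G(d,p)//B3LYP-D3(BJ)/def2-SVP raises the barrier, counted from the reactant at its lowest located minimum, by 11.8 kcal/mol.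

Last, let us see where the step leads. The path ends on a reaction energy of 21.8 kcal/mol in electronic energy between the minima at the two ends of the path at ωB97M-V/def2-TZVP//B3LYP-D3(BJ)/def2-SVP in the gas phase. The path also carries a reaction energy of 11.4 kcal/mol in electronic energy between the minima at the two ends of the path at B3LYP-D3(BJ)/def2-SVP in the gas phase. The step has a reaction energy of 22.3 kcal/mol in electronic energy between the separate, relaxed molecules of the two sides at ωB97M-V/def2-TZVP//B3LYP-D3(BJ)/def2-SVP in the gas phase. On the energy of the whole step, the blind forecast of 5.0 kcal/mol for the reaction energy in electronic energy between the separate, relaxed molecules of the two sides at ωB97M-V/def2-TZVP//B3LYP-D3(BJ)/def2-SVP in the gas phase was 17.3 kcal/mol too low.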